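The reactant end of the path, before any bond has started to change, holds one molecule, `Fc1ccccc1[C@H]1C[C@H]2C=C[C@@H]1C=C2`. The reaction as drawn, with labels on the reacting atoms, is `Fc1ccccc1[C@H:5]1[CH2:11][C@H:2]2[CH:3]=[CH:8][C@@H:7]1[CH:9]=[CH:4]2>>Fc1ccccc1[CH:5]=[CH2:11].[cH:2]1[cH:3][cH:8][cH:7][cH:9][cH:4]1`. Left of the arrow stands the bicyclic reactant; right of it stand ortho-fluorostyrene, `C=Cc1ccccc1F`, and benzene, `c1ccccc1`. As drawn, from left to right, this step is a retro-Diels-Alder loss of an alkene from a bicyclooctadiene to an arene.

In the reactant, C2 and C7 are the bridgeheads, and each carries one hydrogen. Three bridges of two carbons link them. C3 and C8 make up the first bridge, with C3 bonded to C2 and C8 bonded to C7, and a double bond joins C3 to C8. C4 and C9 make up the second bridge, with C4 bonded to C2 and C9 bonded to C7, and a double bond joins C4 to C9. These four alkene carbons each carry one hydrogen and no other group. The third bridge is saturated: C11 is a methylene carbon bonded to C2, and C5 is bonded to C7. C5 holds the only substituent at the reacting atoms, a fluorophenyl ring. That ring is attached to C5 through one ring carbon, and the fluorine stands on the neighbouring ring carbon, ortho to the attachment. C5 also keeps one hydrogen. The two bonds to the third bridge therefore differ as drawn: C2-C11 ends at an unsubstituted methylene carbon, and C7-C5 ends at the carbon bearing the aryl group.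

Two bonds break in this step, C2-C11 and C7-C5, and no new bond between separate atoms is drawn. The third bridge leaves as the alkene: C5-C11 rises to a double bond, C11 becomes the methylene end of the vinyl group, and C5 stays attached to the fluorophenyl ring. C2, C3, C8, C7, C9 and C4 already make up a six-membered ring in the reactant, and that same ring of atoms remains as benzene. Its drawn double bonds are C3-C8 and C9-C4, and its drawn single bonds are C2-C3, C2-C4, C8-C7 and C7-C9. In benzene, all six ring bonds are of one kind.

Energies are electronic, at B3LYP-D3(BJ)/def2-SVP in the gas phase, counted from the minimum at the reactant end of the path; how far a bond has come means the share made of its change in Wiberg bond order between the path's two ends. 23.2 kcal/mol is the barrier, -14.0 kcal/mol the reaction energy. At the saddle point C2-C11 measures 1.93 Å (bond order 0.57) and C7-C5 measures 2.28 Å (bond order 0.37). 50%: so far, on the mean, the two breaking bonds have come at the saddle point; over 43 steps of the class, computed alike, the median is 50%, and the middle eight tenths run from 49% to 50%: this step lies at the upper edge of that span. Up to a reaction energy of -10.3 kcal/mol, their median, these steps make up the more downhill half, with saddle points at a median of 49%; the other half at 50%: in this class the two halves do not part clearly; this step is of the more downhill half. Taken class by class, 87 classes computed alike: the classes' saddle points lie at a median of 27% in the third with the most downhill median reaction energies (-107.9 kcal/mol to -31.5 kcal/mol), 39% in the middle third, 51% in the third at the uphill end (-9.5 kcal/mol to +39.7 kcal/mol); this step's class, at -10.3 kcal/mol, belongs to the middle third; for related steps textbooks know this direction, the more downhill the earlier the saddle point, as the Hammond postulate. With the geometries unchanged, a better level, ωB97M-V/def2-TZVP, gives this step a barrier of 31.5 kcal/mol and a reaction energy of -7.0 kcal/mol. At ωB97M-V/def2-TZVP the median reaction energy for this step's class would be about -5 kcal/mol in place of -10.3 kcal/mol.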